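`COC(OC)[C@:3]1(F)[CH:8]=[CH:4][C:2]1=O`

Which groups sit on the reacting atoms? C3 carries a fluorine and a dimethoxymethyl group, and it is bonded to the carbonyl carbon C2 and to the alkene carbon C8. C4, which bears a hydrogen, joins C8 to C2. The ring has four members.

What does the drawn reaction do to these atoms? It reads `COC(OC)[C@:3]1(F)[CH:8]=[CH:4][C:2]1=O>>COC(OC)/[C:3](F)=[CH:8]\[CH:4]=[C:2]=O`.

The step drawn here, read from left to right, is an electrocyclic ring opening of a cyclobutenone to a vinylketene.

Which bonds change? C2-C3 breaks. C2-C4 rises to a double bond, C8-C3 rises to a double bond, and C4-C8 drops to a single bond.

How high should the climb be? The forecaster reasoned that fluorine would rotate outward on opening and that this would lower the barrier. The forecaster judged that the acetal carbon would then rotate inward at a mild penalty. The carbonyl at C2 was thought to make the ring readier to open because it would gain the ketene.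

Where should the step end? The forecaster reasoned that opening the four-membered ring would release energy. It expected the new ketene, as a high-energy group, to offset that gain. It thought that fluorine would dislike moving from a saturated carbon to an unsaturated one. The forecaster concluded that the opening would end uphill.

What is the barrier, then? Barriers are counted from the reactant at its lowest located minimum; unless something else is named they are given in electronic energy, in the gas phase, at ωB97M-V/def2-TZVP//B3LYP-D3(BJ)/def2-SVP. The calculation assigns the opening a 28.0 kcal/mol barrier in electronic energy above the reactant at its lowest located minimum at ωB97M-V/def2-TZVP//B3LYP-D3(BJ)/def2-SVP in the gas phase. The blind forecast of 27.0 kcal/mol for the barrier in electronic energy above the reactant at its lowest located minimum at ωB97M-V/def2-TZVP//B3LYP-D3(BJ)/def2-SVP in the gas phase lies 1.0 kcal/mol under the calculated value and counts as a hit.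

What becomes of that number in other kinds of energy? Zero-point energy is the energy of vibration that a molecule keeps even in its lowest vibrational state. Once it is counted, the step has a 26.5 kcal/mol barrier in electronic energy with zero-point energy above the reactant at its lowest located minimum at ωB97M-V/def2-TZVP//B3LYP-D3(BJ)/def2-SVP in the gas phase. Enthalpy comes next, with a 26.4 kcal/mol barrier in enthalpy above the reactant at its lowest located minimum at ωB97M-V/def2-TZVP//B3LYP-D3(BJ)/def2-SVP in the gas phase.

Free energy is the next kind, and the saddle point stands at a 26.5 kcal/mol barrier in free energy (harmonic, 1 atm) above the reactant at its lowest located minimum at ωB97M-V/def2-TZVP//B3LYP-D3(BJ)/def2-SVP in the gas phase. The treatment of the low modes brings a 26.5 kcal/mol barrier in free energy (low modes after Grimme, 1 atm) above the reactant at its lowest located minimum at ωB97M-V/def2-TZVP//B3LYP-D3(BJ)/def2-SVP in the gas phase. The standard state is the remaining choice, and the harmonic treatment there has a 26.5 kcal/mol barrier in free energy (harmonic, 1 M) above the reactant at its lowest located minimum at ωB97M-V/def2-TZVP//B3LYP-D3(BJ)/def2-SVP in the gas phase. The final combination has a 26.5 kcal/mol barrier in free energy (low modes after Grimme, 1 M) above the reactant at its lowest located minimum at ωB97M-V/def2-TZVP//B3LYP-D3(BJ)/def2-SVP in the gas phase.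

Where does the step lead? The path ends on a reaction energy of -2.7 kcal/mol in electronic energy between the minima at the two ends of the path at ωB97M-V/def2-TZVP//B3LYP-D3(BJ)/def2-SVP in the gas phase. The same path carries a reaction energy of -8.0 kcal/mol in electronic energy between the minima at the two ends of the path at B3LYP-D3(BJ)/def2-SVP in the gas phase. The step also has a reaction energy of -2.5 kcal/mol in electronic energy between the separate, relaxed molecules of the two sides at ωB97M-V/def2-TZVP//B3LYP-D3(BJ)/def2-SVP in the gas phase. The blind forecast of 3.0 kcal/mol for the reaction energy in electronic energy between the separate, relaxed molecules of the two sides at ωB97M-V/def2-TZVP//B3LYP-D3(BJ)/def2-SVP in the gas phase lies 5.5 kcal/mol over the calculated value.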